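Bonds to make and break in `CO/[CH:2]=[CH:9]/[CH2:3][B:1](OC)OC.[CH2:8]=[O:4]>>CO[C@@H:2]([CH:9]=[CH2:3])[CH2:8][O:4][B:1](OC)OC`: C2-C8 forms and B1-O4 forms, each joining the two molecules, while C3-B1 breaks inside the boron partner. That partner is a dimethyl boronate: B1 carries two methoxy groups and the methylene carbon C3. C3 is joined to C9, and C9 is double-bonded to C2. C2 carries a methoxy group and one hydrogen, C9 carries one hydrogen, and C3 has two. The other molecule is formaldehyde, with O4 double-bonded to C8 and two hydrogens on C8. The reacting atoms B1, C3, C9, C2, C8 and O4 form a ring of six at the transition state, with a boat shape. Along the way C2-C9 drops to a single bond, C9-C3 rises to a double bond and O4-C8 drops to a single bond. The product is a borate: B1 now bears three oxygens, O4 among them. C2 is a new stereocentre, bearing the methoxy group, a hydrogen, C8 and a vinyl group made of C9 and C3, with C3 as its terminal methylene.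

As drawn, this reaction is an allylboration of an aldehyde; a card (a summary in numbers, counted over reactions of one class) of that class is counted over 37 such reactions that we have computed ourselves; these reactions all pair 2-allyl-1,3,2-dioxaborolane with an aliphatic aldehyde, or a dimethyl allylic boronate with an aliphatic aldehyde or oxazole-2-carbaldehyde; of each the card counts the path that passes through a boat-shaped saddle point. Measured from the separated molecules, every barrier here is an electronic energy at ωB97M-V/def2-TZVP//B3LYP-D3(BJ)/def2-SVP in the gas phase. Half of the card's barriers lie under 11.7 kcal/mol, half over it; the middle eight tenths reach from 9.1 kcal/mol to 14.3 kcal/mol. For a member left out, the estimate by the others' median lies 1.8 kcal/mol from its calculated barrier on the mean; it comes within two kcal/mol for 62% of the members. This reaction's own estimate, made without it, is 11.7 kcal/mol. Computed, this reaction's barrier comes to 11.7 kcal/mol. The range of eight in ten of the card's barriers has this one inside it. Estimate and calculation agree to the tenth, where the card's mean error is 1.8 kcal/mol. At the saddle point, C2-C8 spans 2.22 Å to 2.38 Å over the card's middle eight tenths, is estimated at 2.28 Å and calculated at 2.14 Å; B1-O4 spans 1.52 Å to 1.62 Å over the card's middle eight tenths, is estimated at 1.57 Å and calculated at 1.52 Å; C3-B1 spans 1.72 Å to 1.81 Å over the card's middle eight tenths, is estimated at 1.77 Å and calculated at 1.81 Å.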